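The starting material `C[C@@H:6]1[O:9][C@@H:2]1C` is a three-membered ring made of C6, O9 and C2. Each of the two ring carbons carries a methyl group and one hydrogen; the hydrogen on C6 is H6. In the product `C[C-:6]=[O+:9][CH2:2]C` the ring is gone. C2 has become the methylene carbon of an ethyl group on O9, and C6 keeps its methyl group, has no hydrogen left and is drawn with a negative formal charge, doubly bonded to a positively charged O9.

Reading the two drawings against each other gives the bond changes. C6-C2 breaks, which opens the ring. C6-H6 breaks and C2-H6 forms, so the hydrogen crosses from one ring carbon to its neighbour. C6-O9 rises to a double bond. At the saddle point C6, C2 and H6 make up a three-membered ring of reacting atoms, and O9 lies outside it, joined to it through C6-O9.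

For someone who handles such compounds the practical question is how high the climb to this saddle point is. A second question comes with it: how much does the answer depend on the level named beside it? The geometries of the saddle point and of the minima on both sides were optimised at B3LYP-D3(BJ)/def2-SVP; the other levels are single points on those geometries.

A word on conventions: unless something else is named, an energy here is an electronic energy at B3LYP-D3(BJ)/def2-SVP in the gas phase, and a barrier is counted from the minimum at the reactant end of the path. At the geometries' own level the hydrogen shift with ring opening comes with a 79.4 kcal/mol barrier in electronic energy above the minimum at the reactant end of the path at B3LYP-D3(BJ)/def2-SVP in the gas phase. The product side lies at a 36.8 kcal/mol reaction energy in electronic energy between the minima at the two ends of the path at B3LYP-D3(BJ)/def2-SVP in the gas phase.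

What does the next level in the series give? The single points yield a 79.5 kcal/mol barrier in electronic energy above the minimum at the reactant end of the path at M06-2X/def2-TZVP//B3LYP-D3(BJ)/def2-SVP in the gas phase. Set against the starting level, in electronic energy in the gas phase, the change from B3LYP-D3(BJ)/def2-SVP to M06-2X/def2-TZVP//B3LYP-D3(BJ)/def2-SVP moves the barrier, counted from the minimum at the reactant end of the path, by 0.1 kcal/mol, which counts as about the same. For the product the same single points give a 39.0 kcal/mol reaction energy in electronic energy between the minima at the two ends of the path at M06-2X/def2-TZVP//B3LYP-D3(BJ)/def2-SVP in the gas phase.

The third level remains. Here the calculation finds a 78.0 kcal/mol barrier in electronic energy above the minimum at the reactant end of the path at ωB97M-V/def2-TZVP//B3LYP-D3(BJ)/def2-SVP in the gas phase, and the ring-opened species comes with a 36.4 kcal/mol reaction energy in electronic energy between the minima at the two ends of the path at ωB97M-V/def2-TZVP//B3LYP-D3(BJ)/def2-SVP in the gas phase. As for the shift, in electronic energy in the gas phase, the change from B3LYP-D3(BJ)/def2-SVP to ωB97M-V/def2-TZVP//B3LYP-D3(BJ)/def2-SVP lowers the barrier, counted from the minimum at the reactant end of the path, by 1.4 kcal/mol.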